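`CS[C:5](=[S:2])[O:7][c:4]1ccccc1-c1cccc(Cl)c1`

We have to make C4-S2 and break C4-O7 in `CS[C:5](=[S:2])[O:7][c:4]1ccccc1-c1cccc(Cl)c1>>CS[C:5]([S:2][c:4]1ccccc1-c1cccc(Cl)c1)=[O:7]`.

As drawn, from left to right, this step is a 1,3 shift of an aryl group from oxygen to sulfur in O-aryl thiono compounds.

Let us read the drawing slowly. C4 is a ring carbon of the biaryl, and the ring carbon next to it carries the second ring, the one with the chlorine. C5 carries a methylthio group and is bonded to both O7 and S2 on each side of the drawing. On the left, S2 is the doubly bound atom at C5; on the right, O7 is. So C5-S2 drops to a single bond and O7-C5 rises to a double bond.

That leaves us with questions for the board. How long are the two bonds at C4 at the saddle point? How far has each of them come there? Which of O7 and S2 gives up electrons on the way? How high is the pass, and where does the step end?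

We begin with the starting structure, which has a C4-O7 distance of 1.39 Å at the reactant end of the path. The saddle point shows 2.31 Å for C4-S2 and 1.88 Å for C4-O7 at the transition state, and the product structure has a C4-S2 distance of 1.79 Å at the product end of the path.

For progress we need a measure: the bond orders are of Wiberg's kind, in the IAO basis and the charges are IAO charges, at B3LYP-D3(BJ)/def2-SVP. At C4 the calculation finds a C4-S2 bond order of 0.52 at the transition state and a C4-O7 bond order of 0.41. Around C5 we see an O7-C5 bond order of 1.41 and a C5-S2 bond order of 1.33. Counted as progress, C4-S2 has covered 51% of the way to its product bond order, and C4-O7 has covered 56% of the way to its product bond order. On average the two forming and breaking bonds stand at 54% of their change in bond order, and we read a synchronicity of 0.95 at the transition state. The transition state is central, and the path has a single stage.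

Now the two heteroatoms. For oxygen the calculation places a charge of -0.30 e on O7 at the reactant end of the path beside a charge of -0.38 e on O7 at the transition state. For sulfur it places a charge of -0.15 e on S2 at the reactant end of the path beside a charge of -0.04 e on S2 at the transition state.

That brings us to the energies, and here the level is ωB97M-V/def2-TZVP//B3LYP-D3(BJ)/def2-SVP in the gas phase, energies are told in electronic energy and a barrier is measured from the minimum at the reactant end of the path, save where something else is named. The climb to the pass comes out as a barrier of 42.4 kcal/mol above the minimum at the reactant end of the path, in electronic energy at ωB97M-V/def2-TZVP//B3LYP-D3(BJ)/def2-SVP in the gas phase. We close the step with a -13.3 kcal/mol reaction energy between the minima at the two ends of the path, in electronic energy at ωB97M-V/def2-TZVP//B3LYP-D3(BJ)/def2-SVP in the gas phase.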